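I look at the groups around the reacting atoms in `O(c1ccc(-c2[nH]n[c:3]([O-:9])c2N)cc1)C.c1c(ccc(F)c1)[CH2:6][Br:8]>>c1(c(N)[c:3]([O:9][CH2:6]c2ccc(F)cc2)n[nH]1)-c1ccc(cc1)OC.[Br-:8]`. In the substrate, O9 carries the negative charge and sits on C3 of a five-membered ring with two adjacent nitrogens. C3 is bonded to a ring nitrogen and to the ring carbon that bears the amino group. The next ring carbon carries a para-methoxyphenyl group. In the fluorobenzyl bromide, C6 is a methylene carbon. It bears Br8 and a benzene ring with fluorine para to C6.

Now the bonds. O9-C6 forms. C6-Br8 breaks. Bromide is the second product.

In kind, the step is a halide displacement at carbon by an aryloxide.

A blind forecast worked from these structures alone. The forecaster reasoned that the charge on O9 should spread partly into the ring and temper its reactivity. It expected the benzylic carbon to be a good electrophile and bromide to be an excellent leaving group. The forecaster argued that a barrier should remain because the delocalised oxygen must give up its favourable contacts and partly lose its conjugation with the ring. The forecaster judged that a clearly exothermic step should give a somewhat early transition state. C6-Br8 should be stretched there and O9-C6 should be long.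

I turn to the saddle point. The optimised structure has O9-C6 of length 2.11 Å and C6-Br8 at 2.44 Å at the transition state. For scale, I note C6-Br8 of length 1.99 Å at the reactant end of the path and an O9-C6 distance of 1.44 Å at the end of the path.

On the forming bond: the blind guess of 2.02 Å for O9-C6 in the transition structure turned out 0.09 Å too short.

The guess of 2.38 Å for C6-Br8 was 0.06 Å too short.

Lengths alone leave me short, so I want bond orders. GFN2-xTB provided charges and Wiberg bond orders. I record O9-C6 with a bond order of 0.28 at the saddle point and C6-Br8 with a bond order of 0.48. The link from the ring to the oxygen belongs here too: I note C3-O9 with a bond order of 1.30.

Which side gives electrons? The substrate has given up charge at the transition state, and the fluorobenzyl bromide has taken up charge at the transition state.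

Now the height. Energies are gas-phase electronic energy, measured from the complex of the two partners, if nothing else is said. Both energies and geometries were computed with a neural network potential named OrbMol v2. I commit to what the calculation gives, a barrier of 10.1 kcal/mol. As for the height, the blind guess of 10.0 kcal/mol for the barrier lay 0.1 kcal/mol too low. The path began from one starting conformer. The potential imitates ωB97M-V/def2-TZVPD.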